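`C=C[N:5]=[N+:1]=[N-:7].C/[CH:8]=[CH:9]\[N+](=O)[O-]>>C=C[N:5]1[N:1]=[N:7][C@@H:9]([N+](=O)[O-])[C@H:8]1C`

`COC[N:5]=[N+:1]=[N-:7].C/[CH:8]=[CH:9]\[N+](=O)[O-]>>COC[N:5]1[N:1]=[N:7][C@H:9]([N+](=O)[O-])[C@@H:8]1C`

As drawn, from left to right, either reaction is a 1,3-dipolar cycloaddition of an azide to an alkene.

In the vinyl member and in the methoxymethyl member alike, the alkene partner is one and the same molecule: a nitroalkene with a methyl group on C8 and a nitro group on C9, both on the same side of the C8-C9 double bond. The other partner in each is an organic azide, a chain of three nitrogens in which N5 carries the substituent, the central N1 bears the formal positive charge and the terminal N7 the formal negative charge. Two bonds form in each reaction: N5-C8 and N7-C9. No bond is drawn as breaking, and C8-C9 and N1-N5 each drop to a single bond. The one group that is changed sits on N5, an atom that gains a bond: a vinyl group in the vinyl member, whose carbon-carbon double bond stands directly on N5, and a methoxymethyl group in the methoxymethyl member, where a methylene carbon links N5 to the methoxy oxygen. Each product is a triazoline, a five-membered ring of N5, N1, N7, C9 and C8 with a double bond between N1 and N7. C8 carries the methyl group, C9 the nitro group, and N5 bears the vinyl or methoxymethyl group outside the ring.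

For either member a barrier is the height above the separated molecules; every barrier below is an electronic energy in the gas phase; the geometries come from B3LYP-D3(BJ)/def2-SVP for both levels; gaps of 1.0 kcal/mol or less are left uncalled. The vinyl member's barrier stands at 12.8 kcal/mol and the methoxymethyl member's at 10.3 kcal/mol at B3LYP-D3(BJ)/def2-SVP; the methoxymethyl member's is the lower by 2.5 kcal/mol. At ωB97M-V/def2-TZVP the barrier is 18.5 kcal/mol for the vinyl member and 16.8 kcal/mol for the methoxymethyl member; between the two lies a gap of 1.7 kcal/mol, the methoxymethyl member being the lower. From B3LYP-D3(BJ)/def2-SVP to ωB97M-V/def2-TZVP the vinyl member's barrier moves by +5.7 kcal/mol and the methoxymethyl member's by +6.5 kcal/mol; the gap, the methoxymethyl member's barrier less the vinyl member's, goes from -2.5 kcal/mol to -1.7 kcal/mol: a move of 0.8 kcal/mol. Over 490 counted pairs, made of 505 reactions of this class, barriers move by 6.2 kcal/mol in the median, gaps by 0.4 kcal/mol, each taken without its sign; in eight of ten pairs the gap moves by 0.8 kcal/mol at most; 278 of the pairs have a gap that is called at B3LYP-D3(BJ)/def2-SVP: at ωB97M-V/def2-TZVP the order is kept in 240 of these, turned round in none and too close to call in 38; the count takes in this pair too. When a further pair of the class is taken up, what the gap is at B3LYP-D3(BJ)/def2-SVP serves as the estimate at ωB97M-V/def2-TZVP, and eight of ten stay within 0.8 kcal/mol of that; the barriers themselves move at least twice as far: 6.2 kcal/mol in the median against 0.4 kcal/mol; the 0.8 kcal/mol comes from the spread of the gaps' moves and says nothing of the error of either level. Worked on this pair: a move of 0.8 kcal/mol, within the allowance of 0.8 kcal/mol; the pair's order holds: the methoxymethyl member has the lower barrier at B3LYP-D3(BJ)/def2-SVP and at ωB97M-V/def2-TZVP.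

How often such an estimate holds was counted on some computed cases of the class; for further cases it may hold less often.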